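I look at the drawing: `C[S@@:9]([CH2:7][C:3](c1ccncc1)=[CH2:5])=[O:8]>>C[S:9][O:8][CH2:5][C:3](c1ccncc1)=[CH2:7]`. S9 carries a methyl group, O8 and the methylene C7. C7 sits on C3. C3 carries a pyridine ring and the terminal methylene C5. The ring stands on the central carbon of the three-carbon unit.

Now the bonds. C5-O8 forms and C7-S9 breaks. C3-C7 rises to a double bond. C5-C3 drops to a single bond. S9-O8 drops to a single bond. At the transition state, the reacting atoms form a ring of five atoms.

As drawn, from left to right, this step is a [2,3]-sigmatropic rearrangement of an allylic sulfoxide or selenoxide (the Mislow-Evans type).

The forecaster pictured a single shift with no ions and no radicals. The forecaster thought that the methyl group on sulfur would do little. It expected the pyridine ring to lower the barrier slightly, since C3 would make or break no bond itself. The forecaster reasoned that the ring would conjugate with a double bond on both sides, and that it would leave the reaction energy nearly untouched. The forecaster argued that the new carbon-oxygen bond would not repay the lost sulfoxide bond character. It concluded that the step should end uphill.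

I need two answers now: the barrier and the reaction energy. I fix the convention. Energies are given in electronic energy at ωB97M-V/def2-TZVP//B3LYP-D3(BJ)/def2-SVP in the gas phase, unless something else is named, and a barrier is counted from the reactant at its lowest located minimum.

The calculation finds a 24.3 kcal/mol barrier in electronic energy above the reactant at its lowest located minimum at ωB97M-V/def2-TZVP//B3LYP-D3(BJ)/def2-SVP in the gas phase. The blind forecast of 23.0 kcal/mol for the barrier in electronic energy above the reactant at its lowest located minimum at ωB97M-V/def2-TZVP//B3LYP-D3(BJ)/def2-SVP in the gas phase came out 1.3 kcal/mol too low, which counts as a hit.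

I go through the kinds of energy one at a time. With zero-point energy included, I write down a 23.5 kcal/mol barrier in electronic energy with zero-point energy above the reactant at its lowest located minimum at ωB97M-V/def2-TZVP//B3LYP-D3(BJ)/def2-SVP in the gas phase. Enthalpy is next, and I note a 23.2 kcal/mol barrier in enthalpy above the reactant at its lowest located minimum at ωB97M-V/def2-TZVP//B3LYP-D3(BJ)/def2-SVP in the gas phase. For the harmonic free energy, I commit to a 24.1 kcal/mol barrier in free energy (harmonic, 1 atm) above the reactant at its lowest located minimum at ωB97M-V/def2-TZVP//B3LYP-D3(BJ)/def2-SVP in the gas phase. Treating the low modes after Grimme, I arrive at a 23.8 kcal/mol barrier in free energy (low modes after Grimme, 1 atm) above the reactant at its lowest located minimum at ωB97M-V/def2-TZVP//B3LYP-D3(BJ)/def2-SVP in the gas phase.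

A standard state fixes the concentration at which a free energy is counted: for a solute, a set molarity in place of a set gas pressure. On that footing, the harmonic treatment has a 24.1 kcal/mol barrier in free energy (harmonic, 1 M) above the reactant at its lowest located minimum at ωB97M-V/def2-TZVP//B3LYP-D3(BJ)/def2-SVP in the gas phase. The Grimme treatment has a 23.8 kcal/mol barrier in free energy (low modes after Grimme, 1 M) above the reactant at its lowest located minimum at ωB97M-V/def2-TZVP//B3LYP-D3(BJ)/def2-SVP in the gas phase.

Now I go to where the step leads. The path ends with a reaction energy of 0.4 kcal/mol in electronic energy between the minima at the two ends of the path at ωB97M-V/def2-TZVP//B3LYP-D3(BJ)/def2-SVP in the gas phase. The same two minima show a reaction energy of -10.7 kcal/mol in electronic energy between the minima at the two ends of the path at B3LYP-D3(BJ)/def2-SVP in the gas phase. The calculation also has a reaction energy of 0.4 kcal/mol in electronic energy between the separate, relaxed molecules of the two sides at ωB97M-V/def2-TZVP//B3LYP-D3(BJ)/def2-SVP in the gas phase. The blind forecast of 7.0 kcal/mol for the reaction energy in electronic energy between the separate, relaxed molecules of the two sides at ωB97M-V/def2-TZVP//B3LYP-D3(BJ)/def2-SVP in the gas phase came out 6.6 kcal/mol too high.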